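`F[C:9](=[CH2:4])/[CH:8]=[C:3](/F)[CH3:1]`

Note to self: read the drawing first. C3 carries a fluorine and the methyl carbon C1, and H1 is one of the hydrogens on C1. C3 is doubled to C8, which bears one hydrogen. C8 is joined by a single bond to C9, and C9 carries the second fluorine and the terminal methylene C4. So C1, C3, C8, C9 and C4 form a chain of five carbons with C1 and C4 at its ends, and each fluorine sits on the carbon next to an end. The step as drawn: `F[C:9](=[CH2:4])/[CH:8]=[C:3](/F)[CH3:1]>>F/[C:9]([CH3:4])=[CH:8]/[C:3](F)=[CH2:1]`. The step drawn here, read from left to right, is a [1,5]-sigmatropic hydrogen shift. The molecules on the two sides of this step are the same, though atoms have changed places: the step is degenerate.

Which bonds must change? H1-C4 forms and H1-C1 breaks. On the drawing, C1-C3 rises to a double bond and C8-C9 rises to a double bond. C3-C8 drops to a single bond and C9-C4 drops to a single bond.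

From the structures alone, what should happen? The forecaster pictured H1 shared between C1 and C4 at the transition state. The forecaster reasoned that this transition state must be symmetric because the two sides were the same molecule. It reasoned that neither bond would change earlier than the other. The transition state should then lie at the midpoint of the path. The forecaster pictured one smooth profile with no intermediate on it. The forecaster argued that the two fluorines would leave the barrier near that of a plain pentadiene.

Ground rules for the numbers: unless something else is named, barriers are counted from the minimum at the reactant end of the path and given in electronic energy, in the gas phase, at B3LYP-D3(BJ)/def2-SVP. Also, by bond order is meant the Wiberg bond order in the IAO basis, by charge the IAO charge.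

Start with H1 and its two carbons, C1 and C4: 4% of the way along the stretch of the path in which the bonds change, the electronic energy at B3LYP-D3(BJ)/def2-SVP in the gas phase lies 14.6 kcal/mol above the minimum at the reactant end of the path; H1-C4 measures 2.04 Å (bond order 0.05), H1-C1 measures 1.11 Å (0.88).

Where does the transition state lie? The transition state is reached at 50% of the stretch of the path in which the bonds change. The blind forecast that the transition state would be central holds: the two forming and breaking bonds have made 50% of their change in bond order at the transition state, on average: by that measure (under 40% early, over 60% late) it is central; where it lies on the way, in per cent of the stretch, is another measure.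

Now the top of the path. The saddle point carries a barrier that comes to 38.4 kcal/mol above the minimum at the reactant end of the path, in electronic energy at ωB97M-V/def2-TZVP//B3LYP-D3(BJ)/def2-SVP in the gas phase. The path itself has a barrier that comes to 34.4 kcal/mol above the minimum at the reactant end of the path, in electronic energy at B3LYP-D3(BJ)/def2-SVP in the gas phase. The blind forecast of 34.0 kcal/mol for the barrier in electronic energy above the minimum at the reactant end of the path at B3LYP-D3(BJ)/def2-SVP in the gas phase came out 0.4 kcal/mol too low, which counts as a hit.

Do H1-C1 and H1-C4 change one after the other, or in one go? The blind forecast that the two bonds would change together along the path holds: along the path H1-C1 and H1-C4 change together. In numbers, H1-C1 has made half of its change by 49% of the stretch of the path in which the bonds change, and H1-C4 has made half of its change by 51% of that stretch. Shape of the profile: the blind forecast that the path would run in one stage holds: the path has a single stage.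

Past the saddle point, look again at H1, C1 and C4: 77% of the way along the stretch of the path in which the bonds change, the electronic energy at B3LYP-D3(BJ)/def2-SVP in the gas phase lies 22.0 kcal/mol above the minimum at the reactant end of the path; H1-C4 measures 1.13 Å (bond order 0.82), H1-C1 measures 1.84 Å (0.10). The point at 77% of that stretch is not the path's end: its energy stands 22.0 kcal/mol above the minimum at the product end of the path. The calculation gives a reaction energy that comes to 0.0 kcal/mol between the minima at the two ends of the path, in electronic energy at B3LYP-D3(BJ)/def2-SVP in the gas phase.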